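Note to self: go through this one atom by atom. Start at the reactant end of the path, where no bond has started to change yet and the two partners are still unjoined. The reaction as drawn is `O=[N+]([O-])c1ccc([C:1]#[N+:7][CH2-:4])cc1.FC(F)[C:8]#[CH:6]>>O=[N+]([O-])c1ccc([C:1]2=[N:7][CH2:4][C:8](C(F)F)=[CH:6]2)cc1`.

The step drawn here, read from left to right, is a 1,3-dipolar cycloaddition of a nitrile ylide to an alkyne.

The ylide is `O=[N+]([O-])c1ccc([C:1]#[N+:7][CH2-:4])cc1`. Walk along its chain: C1 sits on the benzene ring and is triply bonded to N7, and N7 is singly bonded to C4. N7 carries the formal positive charge. C4 carries the formal negative charge and two hydrogens. C1 has no hydrogen; its one substituent is the aryl ring, with a nitro group para to C1. C4 has no substituent beyond its hydrogens, so it is a plain methylene end.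

The alkyne is `FC(F)[C:8]#[CH:6]`, three carbons in all. C6 is the terminal carbon, with one hydrogen. C8 is the internal carbon and bears the difluoromethyl group, which has two fluorines and a hydrogen on one carbon. C6 and C8 are triply bonded.

The product is `O=[N+]([O-])c1ccc([C:1]2=[N:7][CH2:4][C:8](C(F)F)=[CH:6]2)cc1`, which holds a five-membered ring of four carbons and one nitrogen. Going round it: C1, N7, C4, C8, C6, and back to C1.

Now, which ends meet? C1-C6 forms, joining the aryl-bearing carbon to the terminal alkyne carbon. C4-C8 forms, joining the methylene carbon to the carbon with the difluoromethyl group. That makes two new bonds in the same step, and no bond breaks in the drawing. C6-C8 drops to a double bond. C1 is doubly bonded to N7 in the product. C4-N7 is drawn single on both sides of the arrow, and neither N7 nor C4 carries a formal charge in the product.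

Substituents in the product, for later: the aryl ring stays on C1, whose ring neighbours are N7 and C6. The difluoromethyl group stays on C8, whose ring neighbours are C4 and C6. C6 keeps its hydrogen, and C4 keeps its two, now as a ring methylene between N7 and C8. The nitro group is untouched.

At B3LYP-D3(BJ)/def2-SVP in the gas phase: electronic energies, counted from the complex of the two partners; a bond's progress is the share made of its change in Wiberg bond order between the path's two ends. The step has a barrier of 7.2 kcal/mol and a reaction energy of -93.0 kcal/mol. At the saddle point C1-C6 measures 2.42 Å (bond order 0.20) and C4-C8 measures 2.57 Å (bond order 0.16). The 94 steps of its class, computed alike, have a median of 18% for how far the two forming bonds have come at the saddle point, and eight of ten lie between 15% and 20%; here it is 17% on the mean: this step lies inside that span. Cut in two at their median reaction energy, -88.7 kcal/mol, these steps part so: the more downhill half has its saddle points at a median of 17%, the other half at 19%: in this class the bonds have come less far at the saddle points of the more downhill steps; this step is of the more downhill half. Beside two other classes computed alike, from the most downhill on, each with its median reaction energy and the median of how far the bonds have come at its saddle points: this step's class, 94 steps: -88.7 kcal/mol, 18%; a Claisen-type [3,3]-sigmatropic rearrangement of an allyl vinyl or allyl aryl ether, sulfide or amine, 2,132 steps: -16.3 kcal/mol, 44%; a [1,5]-sigmatropic shift of a silyl group around a cyclopentadiene ring, 218 steps: +1.8 kcal/mol, 51%. A next step of this step's class has 3 points to allow for around the class's median: eight of ten or more of its steps keep within that; less far the more downhill that next step is.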